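What can be read off the drawings before any energy is known? Take the reactant `CC(=O)OC[CH2:7][S:2][S@:6](C(C)(C)C)=[O:4]`: C7 carries H7 and an acetoxymethyl group and is bonded to S2, and S2 is bonded to S6, which bears O4 and a tert-butyl group. The second reactant, `CC(C)(C)[S@:6](=[O:4])[S:2][CH2:7]c1cc(F)cc(F)c1`, differs in one group: C7 carries a 3,5-difluorophenyl ring. The acetoxymethyl member reacts as `CC(=O)OC[CH2:7][S:2][S@:6](C(C)(C)C)=[O:4]>>CC(=O)OC[CH:7]=[S:2].CC(C)(C)[S:6][OH:4]`. Which bonds have to change? H7-O4 forms, H7-C7 breaks and S2-S6 breaks, while C7-S2 rises to a double bond and S6-O4 drops to a single bond. H7, C7, S2, S6 and O4 make up a ring of five atoms at the transition state. The varied group sits directly on C7, an atom of the breaking bond H7-C7.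

What should an aryl ring on that carbon do? The forecaster reasoned that H7 would be benzylic in the aryl member and so held by a weaker bond. It reasoned that the two meta fluorines should make H7 more acidic still. It thought that conjugation of the ring with the developing C7-S2 double bond should already be felt at the transition state. The ester of the acetoxymethyl group, one atom further off, was thought to exert a weak inductive pull and to offer no conjugation. The forecaster expected the 3,5-difluorophenyl member to have the lower barrier and guessed a size for the gap.

Energies are given in electronic energy at ωB97M-V/def2-TZVP//B3LYP-D3(BJ)/def2-SVP in the gas phase and a barrier is counted from the reactant at its lowest located minimum, unless something else is named. As for the two barriers, the blind forecast that the 3,5-difluorophenyl member would have the lower barrier holds: the barrier in electronic energy above the reactant at its lowest located minimum at ωB97M-V/def2-TZVP//B3LYP-D3(BJ)/def2-SVP in the gas phase for the 3,5-difluorophenyl member, 23.9 kcal/mol, is lower than that for the acetoxymethyl member, 27.5 kcal/mol. The blind forecast of 4.0 kcal/mol for the gap by which the 3,5-difluorophenyl member would lie below the other, both barriers taken in electronic energy above the reactant at its lowest located minimum at ωB97M-V/def2-TZVP//B3LYP-D3(BJ)/def2-SVP in the gas phase, came out 0.4 kcal/mol too large, which counts as a hit. Between the two members, the barrier in electronic energy above the reactant at its lowest located minimum at ωB97M-V/def2-TZVP//B3LYP-D3(BJ)/def2-SVP in the gas phase of the acetoxymethyl member lies 3.6 kcal/mol above that of the 3,5-difluorophenyl member.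

A gap in energy leaves open what each transition state looks like, and that has to be asked bond by bond. Bond orders are Wiberg bond orders in the IAO basis and charges are IAO charges, at B3LYP-D3(BJ)/def2-SVP. How does H7-C7, the bond at the carbon with the varied group, stand against H7-O4 in each member? At the transition state of the 3,5-difluorophenyl member, H7-C7 and H7-O4 are about equally far along, and H7-O4 and H7-C7 are about equally far along at the transition state of the acetoxymethyl member. Where on the path does each saddle point sit? The transition state is central in both members. What of the bonds taken as a set, and of the charges on the reacting atoms? The two members are about the same in the mean share of their change in bond order that the three forming and breaking bonds have made, the charge on H7, the charge on C7, the charge on S2, the charge on O4 and the synchronicity, all at the transition state. That leaves S6, the sulfur that bears O4: the charge on S6 at the transition state of the acetoxymethyl member, 0.64 e, is more negative than that at the transition state of the 3,5-difluorophenyl member, 0.67 e.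

Where does the step end? The reaction energy in electronic energy between the separate, relaxed molecules of the two sides at ωB97M-V/def2-TZVP//B3LYP-D3(BJ)/def2-SVP in the gas phase for the 3,5-difluorophenyl member, 19.6 kcal/mol, is lower than that for the acetoxymethyl member, 24.3 kcal/mol. How do the two barriers stand at the other level in play? The barrier in electronic energy above the reactant at its lowest located minimum at B3LYP-D3(BJ)/def2-SVP in the gas phase for the acetoxymethyl member, 18.9 kcal/mol, is higher than that for the 3,5-difluorophenyl member, 14.5 kcal/mol.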